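`CC(C)/[CH:2]=[S+:4]/[O-:8].C[C:1](C)=[CH:3]C(F)(F)F`

Notes to self on this step. The ring of atoms in which the bonds change has five atoms at the saddle point: C2, S4, O8, C1 and C3, closing back onto C2, and the shape there is endo. The reaction as drawn is `CC(C)/[CH:2]=[S+:4]/[O-:8].C[C:1](C)=[CH:3]C(F)(F)F>>CC(C)[C@@H:2]1[S:4][O:8][C:1](C)(C)[C@@H:3]1C(F)(F)F`.

Start with the left-hand molecule. C2 carries an isopropyl group and one hydrogen and is double-bonded to S4, which bears a formal plus charge. S4 is single-bonded to O8, which bears a formal minus charge. That molecule brings three atoms in a row to the ring: C2, S4 and O8.

Now the right-hand molecule, an alkene. C1 carries two methyl groups, C3 carries one hydrogen and a trifluoromethyl group, and the double bond joins C1 to C3. It brings the remaining two atoms.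

Which ends meet? The drawn product says it: C2 joins C3, and O8 joins C1. Two bonds form, C2-C3 and O8-C1, in the same step. The product ring has five atoms, with sulfur and oxygen neighbours in it. Walking round that ring from S4: C2 with its isopropyl group, C3 with its trifluoromethyl group, C1 with its two methyl groups, then O8, and back to S4. The product as drawn has no formal charges. C2 and C3 are drawn as stereocentres. S4 has two bonds as drawn, to C2 and to O8.

How high is the saddle point on the way to that ring?

Each number in a solvent rests on single points at the gas-phase geometries, in electronic energy at B3LYP-D3(BJ)/def2-SVP, and is set against the gas phase; the barrier is counted from the complex of the two partners; up to 0.5 kcal/mol counts as about the same. In the calculation, the climb to this saddle point comes out as a barrier of 16.4 kcal/mol in the gas phase. In acetonitrile the conductor-like model raises the barrier by 0.8 kcal/mol and SMD raises it by 0.4 kcal/mol: the second counts as about the same as in the gas phase. In toluene the conductor-like model raises the barrier by 0.4 kcal/mol and SMD raises it by 0.3 kcal/mol: both count as about the same as in the gas phase. Between the two solvents in the conductor-like model the barrier differs by 0.4 kcal/mol, which counts as about the same. By charge is meant the IAO charge. The labelled atoms are C2, S4 and O8 of the left-hand molecule and C1 and C3 of the alkene: C2-C3 and O8-C1 form, C2-S4 and C3-C1 each drop to a single bond, and S4-O8 is drawn single on both sides of the arrow. The labelled atoms bear 0.37 e less charge, whatever its sign, at the transition state than at the reactant end of the path. In every 100 steps computed alike whose labelled atoms bear over 0.10 e less charge, signs aside, at the transition state, acetonitrile in the conductor-like model lowers the barrier in 30, raises it in 35 and leaves it about the same in 35: this step belongs to the 35 with the higher barrier; in SMD acetonitrile leaves this step's barrier about the same. Oxidised sulfur needs a larger basis than def2-SVP. With the geometries unchanged, a better level, ωB97M-V/def2-TZVP, gives this step a gas-phase barrier of 24.5 kcal/mol.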